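At the reactant end of the path stand `CC(=O)c1cc[c:1](=[O:9])[nH:5]n1` and one water molecule, `O`. The ring of the first holds six atoms, four carbons and two adjacent nitrogens. C1 carries O9 through a double bond, N5 next to it carries H5, and an acetyl group stands on the ring carbon bonded to the second nitrogen. The reaction as drawn is `CC(=O)c1cc[c:1](=[O:9])[nH:5]n1.[OH2:8]>>CC(=O)c1cc[c:1]([OH:9])[n:5]n1.[OH2:8]`. As drawn, from left to right, this step is a tautomerisation by a 1,3-proton shift over one relay molecule. The products are `CC(=O)c1cc[c:1]([OH:9])[n:5]n1`, with a hydroxyl group on C1 and no hydrogen on N5, and `O`, again water. The acetyl group appears unchanged on both sides.

Two bonds form, H5-O8 and O9-H8, and two break, H5-N5 and O8-H8, while C1-O9 drops to a single bond. The atoms N5, C1 and O9 make a chain of three; a hydrogen leaves one end of it and a hydrogen arrives at the other. These are different hydrogens: H5 goes to the water oxygen O8, and H8 goes from O8 to O9. The water molecule therefore keeps its oxygen and exchanges one hydrogen.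

Distances and bond orders follow these four bonds along the path, and by bond order is meant the Wiberg bond order in the IAO basis. The setting, unless another is named: electronic energy, B3LYP-D3(BJ)/ma-def2-SVP (with p functions on hydrogen), a conductor-like polarizable continuum model of water; a barrier is measured from the complex of the two partners; the geometries were optimised in that medium too. H5-O8, O9-H8, H5-N5 and O8-H8 are the bonds to read here, and the point at 3% of the stretch of the path in which the bonds change has an electronic energy at B3LYP-D3(BJ)/ma-def2-SVP (with p functions on hydrogen) in a conductor-like polarizable continuum model of water of 1.4 kcal/mol above the complex of the two partners, with 1.76 Å for H5-O8 (bond order 0.10), 1.72 Å for O9-H8 (0.12), 1.04 Å for H5-N5 (0.78), 0.99 Å for O8-H8 (0.75).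

Do the two bonds around H5 change together or one after the other, and the two around H8? Along the path H5-O8 and H5-N5 change together, and along the path O9-H8 and O8-H8 change together. The path has a single stage. Where on the stretch does each of the four bonds reach the midpoint of its change? H5-O8 reaches half of its change at 49% of the stretch of the path in which the bonds change, and H5-N5 reaches half of its change at 50% of that stretch. O9-H8 reaches half of its change at 58% of that stretch, and O8-H8 reaches half of its change at 59% of that stretch.

Where does the transition state lie? The transition state is reached at 55% of that stretch. How far have the four bonds come at that saddle point? Early or late is judged here by the bond orders: on average the four forming and breaking bonds have come 53% of their way at the transition state (early under 40%, late over 60%), which makes it central; the place on the way, in per cent of the stretch, is a second measure. Which of the bonds stand further along there? At the transition state, H5-O8 is further along than O9-H8; at the transition state, H5-O8 and H5-N5 are about equally far along. At the transition state, O9-H8 and O8-H8 are about equally far along. How high is the saddle point? The calculation gives a 17.5 kcal/mol barrier above the complex of the two partners, in electronic energy at B3LYP-D3(BJ)/ma-def2-SVP (with p functions on hydrogen) in a conductor-like polarizable continuum model of water. Beside it stands an 18.6 kcal/mol barrier above the complex of the two partners, in electronic energy at ωB97M-V/def2-TZVP//B3LYP-D3(BJ)/ma-def2-SVP (with p functions on hydrogen) in a conductor-like polarizable continuum model of water.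

H5-N5 and O8-H8, the two bonds that break, are the ones to read next, beside H5-O8 and O9-H8, and the point at 96% of the stretch of the path in which the bonds change has an electronic energy at B3LYP-D3(BJ)/ma-def2-SVP (with p functions on hydrogen) in a conductor-like polarizable continuum model of water of 9.2 kcal/mol above the complex of the two partners, with 1.00 Å for H5-O8 (bond order 0.72), 1.01 Å for O9-H8 (0.68), 1.73 Å for H5-N5 (0.15), 1.61 Å for O8-H8 (0.17). The reaction as drawn comes out with an 8.3 kcal/mol reaction energy between the minima at the two ends of the path, in electronic energy at B3LYP-D3(BJ)/ma-def2-SVP (with p functions on hydrogen) in a conductor-like polarizable continuum model of water.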